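`[Pd+:3](<-[P:1](c1ccccc1)(c1ccccc1)c1ccccc1)([c:4]1c(c(cc(CO)c1)-n1cccc1)-c1ccc(O)cc1)<-[OH:6][B-:2](O)(O)[c:5]1cccs1>>[Pd:3](<-[P:1](c1ccccc1)(c1ccccc1)c1ccccc1)([c:5]1sccc1)(<-[OH:6][B:2](O)O)[c:4]1cc(cc(-n2cccc2)c1-c1ccc(cc1)O)CO`

Pd3-C5 forms and C5-B2 breaks. The drawing shows a transmetalation from a bound boronate. At the start, Pd3 carries a positive charge and holds an aryl ring through C4; that ring bears a hydroxyphenyl group, a pyrrolyl group and a hydroxymethyl group. The phosphine is triphenylphosphine, bound through P1. Oxygen O6 links Pd3 to B2, a negatively charged boron that also holds hydroxyl groups and the thienyl ring through C5. The drawing leaves it out, but C5 bridges B2 and Pd3 from the start. The origin of both energies and geometries is OrbMol v2 (a neural network potential).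

The forecaster read the start as a zwitterion, with cationic palladium beside tetrahedral boron, and placed the thienyl carbon C5 already near Pd3 in the site opposite P1, leaving little reorganisation for the step. The electron-rich thienyl ring, with C5 next to sulfur, seemed a good nucleophile, and tetrahedral boron seemed ready to give this carbon up, which pointed to a low barrier and a fairly early saddle point. A small rotation of the ring was pictured as presenting C5 to Pd3 while the ring of Pd3, O6, B2 and C5 tightened. The product was read as a neutral palladium diorganyl holding boric acid weakly through O6, with the charge separation gone and a strong metal-carbon bond in place of a weakened boron-carbon bond. Boron regaining its planar form, with oxygen donating into its empty orbital, added to the drive, and the forecaster judged the step strongly downhill, tempered by the aryl group opposite the O6 link and by the loss of the tight oxygen-boron bond; that last premise is mistaken, as B2 keeps all its bonds to oxygen and loses only C5. At the transition state the forming bond was thought to be already not far above its final length, and the breaking bond only moderately stretched.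

The measure is gas-phase electronic energy, from the starting form. The step requires a climb of 10.2 kcal/mol to the saddle point. The path started from one initial conformer. For the barrier the forecast was 9.0 kcal/mol, 1.2 kcal/mol too low. The step ends 6.2 kcal/mol below its start. For end minus start the guess was -20.0 kcal/mol, 13.8 kcal/mol too low. The same profile gives 16.4 kcal/mol for the reverse step. The drawing of the end places the thienyl ring on Pd3 through C5, with O6 holding the neutral boron group on the metal. The potential was trained to match ωB97M-V with def2-TZVPD. The distances follow the carbon as it passes from boron to palladium. At the start Pd3-C5 is 2.34 Å, at the saddle point 2.11 Å, at the end 2.04 Å. On the forming bond at the transition state the forecaster said 2.22 Å, which is 0.11 Å too long. C5-B2 runs from 1.65 Å at the start to 2.02 Å in the transition structure. For the breaking bond at the transition state the forecast came to 1.87 Å, 0.15 Å too short. At the saddle point the four atoms on Pd3 pair off, C5 across from P1 and O6 across from C4. The angle P1-Pd3-C5 is 175° at the saddle and 174° at the end. The angle C5-Pd3-O6 reads 76° in the transition structure, against 66° at the start and 91° at the end. The other bonds to the metal complete the geometry. Pd3-C4 is 1.98 Å at all three points. At the transition state Pd3-P1 is 2.31 Å; it is 2.26 Å at the start and 2.36 Å at the end. Only this step of the coupling was computed, starting from the bound boronate.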